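The question: how high is the barrier of the step `O=C[c:8]1[cH:5][cH:6]o[cH:9]1.FC(F)[CH:3]=[O:1]>>O=C[C:8]1=[CH:5][C@H:6]2O[C@@H:9]1[O:1][C@@H:3]2C(F)F`, and what does the word barrier stand for in this case?

In `O=C[c:8]1[cH:5][cH:6]o[cH:9]1` the formyl group sits on C8, and C8 is bonded to the reacting carbon C9. The other reacting carbon, C6, is bonded to C5, and the ring oxygen links C6 and C9. In `[O:1]=[CH:3]C(F)F` the difluoromethyl group sits on C3, the carbonyl carbon, whose oxygen is O1. Two bonds form, C6-C3 and C9-O1, and they close a new ring of six atoms: C6, C5, C8, C9, O1 and C3. In the drawn product C5-C8 rises to a double bond, while C6-C5, C8-C9 and C3-O1 each drop to a single bond.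

As drawn, from left to right, this step is a hetero-Diels-Alder reaction of a diene with a heterodienophile.

From the structures one would expect the formyl group to make the furan a poorer donor and to raise the barrier. The forecaster reasoned that the difluoromethyl group would make the carbonyl carbon strongly electrophilic and compensate in part. It reasoned that a carbonyl group should be a reluctant partner in such a ring closure, and it expected the furan to surrender its ring stabilisation on the way. The forecaster reasoned that two pi bonds would be traded for two sigma bonds. It expected the lost ring stabilisation and the bicyclic frame to pay back part of that gain, and it expected the reaction to end downhill.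

For the numbers, energies are given in electronic energy at ωB97M-V/def2-TZVP//B3LYP-D3(BJ)/def2-SVP in the gas phase and a barrier is counted from the separated molecules, unless something else is named. The calculation places the saddle point at a 20.2 kcal/mol barrier above the separated molecules, in electronic energy at ωB97M-V/def2-TZVP//B3LYP-D3(BJ)/def2-SVP in the gas phase. The blind forecast of 29.0 kcal/mol for the barrier in electronic energy above the separated molecules at ωB97M-V/def2-TZVP//B3LYP-D3(BJ)/def2-SVP in the gas phase came out 8.8 kcal/mol too high.

The answer now depends on the kind of energy. Zero-point energy is the vibrational energy that a molecule keeps even at absolute zero. Including it gives a 21.9 kcal/mol barrier above the separated molecules, in electronic energy with zero-point energy at ωB97M-V/def2-TZVP//B3LYP-D3(BJ)/def2-SVP in the gas phase. Enthalpy brings a 21.0 kcal/mol barrier above the separated molecules, in enthalpy at ωB97M-V/def2-TZVP//B3LYP-D3(BJ)/def2-SVP in the gas phase. Free energy brings a 35.4 kcal/mol barrier above the separated molecules, in free energy (harmonic, 1 atm) at ωB97M-V/def2-TZVP//B3LYP-D3(BJ)/def2-SVP in the gas phase. With the low modes after Grimme the figure is a 35.7 kcal/mol barrier above the separated molecules, in free energy (low modes after Grimme, 1 atm) at ωB97M-V/def2-TZVP//B3LYP-D3(BJ)/def2-SVP in the gas phase. The molar standard state gives a 33.5 kcal/mol barrier above the separated molecules, in free energy (harmonic, 1 M) at ωB97M-V/def2-TZVP//B3LYP-D3(BJ)/def2-SVP in the gas phase. Combined with the low modes after Grimme, it gives a 33.8 kcal/mol barrier above the separated molecules, in free energy (low modes after Grimme, 1 M) at ωB97M-V/def2-TZVP//B3LYP-D3(BJ)/def2-SVP in the gas phase.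

The level of theory is the second variable: with the saddle point and the minima on both sides kept as optimised at B3LYP-D3(BJ)/def2-SVP, the barrier in electronic energy above the separated molecules in the gas phase comes to 18.2 kcal/mol at B3LYP-D3(BJ)/def2-SVP, 19.5 kcal/mol at M06-2X/6-311+G(d,p), 16.8 kcal/mol at M06-2X/6-31G(d), 19.4 kcal/mol at ωB97X-D/def2-SVP and 20.2 kcal/mol at ωB97M-V/def2-TZVP. Taken one by one, set against B3LYP-D3(BJ)/def2-SVP, M06-2X/6-311+G(d,p)//B3LYP-D3(BJ)/def2-SVP raises the barrier, counted from the separated molecules, by 1.3 kcal/mol; both barriers are in electronic energy in the gas phase. In the other direction, set against B3LYP-D3(BJ)/def2-SVP, M06-2X/6-31G(d)//B3LYP-D3(BJ)/def2-SVP lowers the barrier, counted from the separated molecules, by 1.4 kcal/mol; both barriers are in electronic energy in the gas phase. Finally, set against B3LYP-D3(BJ)/def2-SVP, ωB97X-D/def2-SVP//B3LYP-D3(BJ)/def2-SVP raises the barrier, counted from the separated molecules, by 1.2 kcal/mol; both barriers are in electronic energy in the gas phase.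

The path ends with a reaction energy of 1.9 kcal/mol between the minima at the two ends of the path, in electronic energy at ωB97M-V/def2-TZVP//B3LYP-D3(BJ)/def2-SVP in the gas phase. The geometry's own level has a reaction energy of 7.4 kcal/mol between the minima at the two ends of the path, in electronic energy at B3LYP-D3(BJ)/def2-SVP in the gas phase. The step also has a reaction energy of -4.1 kcal/mol between the separate, relaxed molecules of the two sides, in electronic energy at ωB97M-V/def2-TZVP//B3LYP-D3(BJ)/def2-SVP in the gas phase. On the energy of the whole step, the blind forecast of -7.0 kcal/mol for the reaction energy in electronic energy between the separate, relaxed molecules of the two sides at ωB97M-V/def2-TZVP//B3LYP-D3(BJ)/def2-SVP in the gas phase came out 2.9 kcal/mol too low.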